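In the step `[N-:3]=[N+:9]=[O:2].CC(=O)O[C:4]1=[CH:8]CCCC1>>CC(=O)O[C@:4]12CCCC[C@H:8]1[N:3]=[N:9][O:2]2`, C4 of the alkene carries the acetate group, bound through its ester oxygen, and a ring methylene; C8, at the other end of the double bond, carries one hydrogen and a ring methylene.

The step drawn here, read from left to right, is a 1,3-dipolar cycloaddition of nitrous oxide to an alkene.

Which molecules stand on the left? One is nitrous oxide, an open chain of three atoms in the sequence N3, N9, O2, with a formal negative charge on the terminal N3 and a formal positive charge on the central N9. The other is an enol acetate: a six-membered carbon ring whose one double bond lies between C4 and C8.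

What stands on the right? A single molecule with no formal charges. Its new five-membered ring holds C4, C8, N3, N9 and O2, and shares the bond between C4 and C8 with the six-membered carbon ring. Both C4 and C8 are drawn with a defined configuration.

Which bonds differ between the two sides? Two bonds are new, O2-C4 and N3-C8. No atom leaves its partner: C4-C8 drops to a single bond, and O2-N9 drops to a single bond.

Each reaction energy is taken between the separate, relaxed molecules of the two sides; one set of geometries, optimised at B3LYP-D3(BJ)/def2-SVP, serves both levels; all energies are electronic energies in the gas phase.

This step's reaction energy is -5.6 kcal/mol at B3LYP/def2-SVP and -11.7 kcal/mol at B3LYP-D3(BJ)/def2-SVP: a shift of -6.1 kcal/mol.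

For this class (152 counted steps), the shift has its median at -5.1 kcal/mol; -6.3 kcal/mol to -3.9 kcal/mol holds eight of ten; among those counted, this step lies inside that span.

As to a further step of the class, take 5.1 kcal/mol off the value at B3LYP/def2-SVP, and the result estimates its reaction energy at B3LYP-D3(BJ)/def2-SVP, with a margin of 1.2 kcal/mol (how far the span above reaches from its median); such a margin covers the move from one level to the other and says nothing of the error left at the second.

Worked on this step, -5.6 kcal/mol less 5.1 kcal/mol makes -10.7 kcal/mol, against -11.7 kcal/mol at B3LYP-D3(BJ)/def2-SVP, a gap of 1.0 kcal/mol, inside the margin.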